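Look at the drawing with me and read off the groups at the reacting atoms: `C[C:4](C#N)=[N+:2]=[N-:9].C/[N:7]=[CH:1]/CC(F)(F)F>>C[C@@:4]1(C#N)[N:2]=[N:9][N:7](C)[C@@H:1]1CC(F)(F)F`. As drawn, from left to right, this step is a 1,3-dipolar cycloaddition of a diazo compound to an imine. What sits at the carbon of the diazo compound, `C[C:4](C#N)=[N+:2]=[N-:9]`? C4 carries a methyl group and a cyano group, and from it runs the chain of N2 and N9, with a formal plus charge on N2 and a formal minus charge on N9. And what about the imine, `C/[N:7]=[CH:1]/CC(F)(F)F`? Its double bond joins C1 to N7; you find one hydrogen and a trifluoroethyl group on C1, and a methyl group on N7. On the right stands a single molecule, `C[C@@:4]1(C#N)[N:2]=[N:9][N:7](C)[C@@H:1]1CC(F)(F)F`, a neutral ring of five atoms: two carbons and three nitrogens in a row. Which bonds are new? Two bonds form: C4-C1 joins the two carbons, and N9-N7 joins the end of the diazo chain to the imine nitrogen. What is gone from the left-hand side? C4-N2 drops to a single bond, C1-N7 drops to a single bond, and the formal charges on N2 and N9 are gone. Both C4 and C1 are stereocentres on the product side, each with its configuration drawn. In this class two molecules become one; the level is B3LYP-D3(BJ)/def2-SVP in the gas phase, for geometries and harmonic frequencies too; for both reaction energies the reactant side's energy is taken off the product side's: a difference between the separate, relaxed molecules of the two sides. The electronic reaction energy of this step, -23.5 kcal/mol, becomes -19.2 kcal/mol with zero-point energy: the correction amounts to +4.3 kcal/mol. Zero-point energy is what vibrations hold even at absolute zero; where two molecules join, part of their translation and rotation turns into new vibrations, which add to the product side's zero-point energy. Taking every class together, over 22,029 computed steps in which two molecules become one, none larger than 28 non-hydrogen atoms, the correction has a median of +4.5 kcal/mol, and four in five lie between +3.4 kcal/mol and +5.6 kcal/mol; where no class is known, add 4.5 kcal/mol to the electronic reaction energy and keep a margin of 1.1 kcal/mol. That margin comes from the classes counted, most of them cycloadditions, and holds less often outside them. For the 68 steps counted in this class alone the correction has a median of +4.9 kcal/mol and spans +4.3 kcal/mol to +5.5 kcal/mol in four cases of five; the step told here stands at the lower end of that range. On a further step of the class the estimate of the reaction energy with zero-point energy is its electronic reaction energy plus 4.9 kcal/mol, give or take 0.6 kcal/mol (how far that range reaches from its median); a margin here is on the correction alone, not on the reaction energy's own accuracy. This step by the coarser rule: -19.0 kcal/mol, against -19.2 kcal/mol from the calculation, a gap of 0.2 kcal/mol, inside that rule's margin of 1.1 kcal/mol. By the class's median, -23.5 kcal/mol plus 4.9 kcal/mol, the estimate for this step is -18.6 kcal/mol: a gap of 0.6 kcal/mol to the computed -19.2 kcal/mol, inside the class's margin of 0.6 kcal/mol; on this step the rule by the count of molecules is the closer of the two.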